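Let us start with what the drawing gives us: `C[C:1](CC(F)(F)F)([CH3:5])[N+:8](C)(C)[O-:6]` and `C[C:1](CCC#N)([CH3:5])[N+:8](C)(C)[O-:6]`. In each, C1 bears the methyl carbon C5, a second methyl group, the nitrogen N8 and a methylene. N8 carries a formal plus charge, two methyl groups and O6, and O6 carries the formal minus charge. The two structures part only at that methylene: it holds a trifluoromethyl group in one member and a cyanomethyl group in the other. The methylene sits next to C1, and the varied group sits on that methylene, outside the reacting atoms.

The reaction as drawn is `C[C:1](CC(F)(F)F)([CH3:5])[N+:8](C)(C)[O-:6]>>C[C:1](CC(F)(F)F)=[CH2:5].C[N:8](C)[OH:6]`. Reading it across, H5-C5 breaks, H5-O6 forms and C1-N8 breaks, and C5-C1 rises to a double bond. The cyanomethyl member, drawn the same way, changes the same bonds.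

What should the varied group do? The forecaster pictured C1 carrying some positive character at the transition state. It reasoned that a pull of electrons near C1 would push the barrier up. The forecaster judged the trifluoromethyl group to be the stronger puller and the closer one to C1. It thought the cyano group one carbon removed, with its pull diluted. The forecaster concluded that the cyanomethyl member would have the lower barrier. It also guessed a size for the gap.

What follows is electronic energy at ωB97M-V/def2-TZVP on geometries from B3LYP-D3(BJ)/def2-SVP in the gas phase, with each barrier counted from the reactant at its lowest located minimum, wherever nothing else is named. The blind forecast that the cyanomethyl member would have the lower barrier does not hold: the barrier in electronic energy above the reactant at its lowest located minimum at ωB97M-V/def2-TZVP//B3LYP-D3(BJ)/def2-SVP in the gas phase for the trifluoromethyl member, 25.8 kcal/mol, is lower than that for the cyanomethyl member, 27.6 kcal/mol. In the calculation, the barrier in electronic energy above the reactant at its lowest located minimum at ωB97M-V/def2-TZVP//B3LYP-D3(BJ)/def2-SVP in the gas phase of the cyanomethyl member lies 1.8 kcal/mol above that of the trifluoromethyl member. Concerning the gap, the blind forecast of 1.5 kcal/mol for the gap by which the cyanomethyl member would lie below the other, both barriers taken in electronic energy above the reactant at its lowest located minimum at ωB97M-V/def2-TZVP//B3LYP-D3(BJ)/def2-SVP in the gas phase, came out 3.3 kcal/mol too large.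

Turning to the two transition states, we ask about each bond in turn. The bond orders are of Wiberg's kind, in the IAO basis, at B3LYP-D3(BJ)/def2-SVP. The transition state is central in both members. Placed side by side, the two members are about the same in the H5-O6 distance, the H5-C5 distance, the C1-N8 distance, the share of its change in bond order that H5-O6 has made, the share of its change in bond order that H5-C5 has made and the share of its change in bond order that C1-N8 has made, all at the transition state.

The methylene hangs on C1. The bond to ask about next is C1-N8. At the transition state of the trifluoromethyl member, H5-O6 is less advanced than C1-N8, and at the transition state of the trifluoromethyl member, H5-C5 is less advanced than C1-N8. The hydrogen moves between C5 and O6, and those two bonds come next. H5-C5 and H5-O6 are about equally far along at the transition state of the trifluoromethyl member, and H5-C5 and H5-O6 are about equally far along at the transition state of the cyanomethyl member.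

Where does the step end? The trifluoromethyl member ends as the alkene `C=C(C)CC(F)(F)F` and the hydroxylamine `CN(C)O`, the cyanomethyl member as the alkene `C=C(C)CCC#N` and the same hydroxylamine. The reaction energy in electronic energy between the separate, relaxed molecules of the two sides at ωB97M-V/def2-TZVP//B3LYP-D3(BJ)/def2-SVP in the gas phase for the trifluoromethyl member, 2.5 kcal/mol, is lower than that for the cyanomethyl member, 5.2 kcal/mol. For the last line on our board, the barrier in electronic energy above the reactant at its lowest located minimum at B3LYP-D3(BJ)/def2-SVP in the gas phase for the trifluoromethyl member, 15.8 kcal/mol, is lower than that for the cyanomethyl member, 18.0 kcal/mol.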